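How high is the barrier for `CC(=O)c1ccc([C@H:8]([O:7][C:9](C)=[O:4])[CH3:5])cc1>>C[C:9]([OH:4])=[O:7].CC(=O)c1ccc([CH:8]=[CH2:5])cc1`, and what does its transition state look like?

Seeing only the structures, the forecaster pictured one concerted movement through a ring of six atoms, with the carbonyl oxygen O4 pulling H5 off C5. As drawn, from left to right, this step is an ester pyrolysis (syn elimination of an acid from a carboxylic or carbonic ester).

Look first at what the drawing gives you. C8 is the benzylic carbon, and it carries the acetate oxygen O7. C5 is the methyl group beside it, and the benzene ring on C8 has an acetyl group in the para position. H5-O4 forms, and H5-C5 and C8-O7 break. Across the ring of reacting atoms, C5-C8 rises to a double bond, O7-C9 rises to a double bond, and C9-O4 drops to a single bond.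

Now follow the forecaster through its estimates. The forecaster reasoned that the benzylic carbon should bring the climb down below that of a simple alkyl acetate. It reasoned that the para acetyl group would raise the climb a little again. The forecaster expected C8-O7 to stretch strongly because the oxygen would be leaving a benzylic carbon. It reasoned that C8 would take on carbocation-like character. The forecaster judged the hydrogens on C5 only weakly acidic, so H5 should stay closer to C5 than to O4. The forecaster concluded that the transition state would be central, with C8-O7 largely broken and the transfer of H5 incomplete.

Now take the calculation, and begin at the saddle point itself, which has a single imaginary frequency of 1104i cm-1. Read that mode bond by bond. Of the stretching of the three forming and breaking bonds in the imaginary mode, H5-O4 makes up 54%. On the carbon side of H5, of the stretching of the three forming and breaking bonds in the imaginary mode, H5-C5 makes up 45%. For the bond to the benzylic carbon, of the stretching of the three forming and breaking bonds in the imaginary mode, C8-O7 makes up 1%.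

Next come the distances, starting with the carbon-oxygen bond. The reactant has C8-O7 measuring 1.45 Å at the reactant end of the path, and the saddle point has C8-O7 measuring 2.13 Å at the transition state. The forecast of 2.05 Å for C8-O7 proved 0.08 Å too short, which counts as a hit.

The hydrogen comes next. Its bond to carbon shows H5-C5 measuring 1.10 Å at the reactant end of the path and then H5-C5 measuring 1.27 Å at the transition state. The new bond to oxygen ends up as H5-O4 measuring 0.98 Å at the product end of the path, and the saddle point has H5-O4 measuring 1.38 Å at the transition state. The forecast of 1.35 Å for H5-O4 proved 0.03 Å too short, which counts as a hit.

Lengths are one view; the next is how much of each bond has changed. The bond orders are of Wiberg's kind, in the IAO basis and the charges are IAO charges, at B3LYP-D3(BJ)/def2-SVP. The bond order of C8-O7 at the transition state, 0.28, is smaller than that of H5-C5, 0.53. The oxygen end of the hydrogen transfer shows H5-O4 with a bond order of 0.31 at the transition state. Around the rest of the ring, the saddle point has C5-C8 with a bond order of 1.31, O7-C9 with a bond order of 1.46 and C9-O4 with a bond order of 1.43.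

Now express the three drawn changes as shares of their whole journey. C8-O7 stands at 68% of its change in bond order, H5-C5 stands at 45% of its change in bond order, and H5-O4 stands at 39% of its change in bond order. The three forming and breaking bonds have made 51% of their change in bond order on average, with a synchronicity of 0.83 at the transition state. The blind forecast that the transition state would be central holds: this is a central transition state. Along the path the bonds change in one stage.

That leaves your first question, the height of the climb. Here the level is ωB97M-V/def2-TZVP//B3LYP-D3(BJ)/def2-SVP in the gas phase, energies are told in enthalpy and a barrier is measured from the minimum at the reactant end of the path, save where something else is named. For the step as a whole, the calculation gives a reaction energy that comes to 8.4 kcal/mol between the minima at the two ends of the path, in enthalpy at ωB97M-V/def2-TZVP//B3LYP-D3(BJ)/def2-SVP in the gas phase. For the climb itself, it has a barrier that comes to 42.7 kcal/mol above the minimum at the reactant end of the path, in enthalpy at ωB97M-V/def2-TZVP//B3LYP-D3(BJ)/def2-SVP in the gas phase. The blind forecast of 40.0 kcal/mol for the barrier in enthalpy above the minimum at the reactant end of the path at ωB97M-V/def2-TZVP//B3LYP-D3(BJ)/def2-SVP in the gas phase proved 2.7 kcal/mol too low.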